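Can you take me through this step, from the drawing on to its numbers?

Start from the drawing, `Fc1cccc([C:6]#[N+:2][N-:9][C:10]2=[C:8]([CH3:5])CCC2)c1>>Fc1cccc(/[CH:6]=[N:2]/[N:9]=[C:10]2/CCC[C:8]2=[CH2:5])c1`: C5 is a methyl carbon on a five-membered carbon ring, and C6 is the carbon that carries a meta-fluorophenyl ring.

As drawn, from left to right, this step is a [1,6] shift of hydrogen from a methyl group, cis to the dipole on the far carbon of the vinyl group, to the nitrile carbon of an N-vinyl nitrile imine, giving an azine.

This shift is one of two rival steps of this nitrile imine, and this calculation does not show it to beat the other, ring closure to a 4H-pyrazole.

On the left stands the nitrile imine. Its dipole is the unit of C6, N2 and N9: N2 has the formal positive charge, N9 has the formal negative charge, and N2-C6 is drawn as a triple bond. N9 is attached at C10. C10 and C8 are the two ring carbons joined by the ring's double bond, and they make up the vinyl group, with the methyl group of C5 on the far carbon, C8. Read along the bonds, C5, C8, C10, N9, N2 and C6 make a chain of six heavy atoms, with H5 on C5 at one end and the nitrile carbon C6 at the other.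

On the right stands the azine, drawn with no formal charges. One bond forms and one breaks: H5-C6 is the new bond, and H5-C5 is lost, which leaves C5 as a methylene end with two hydrogens. Along the chain, C5-C8 rises to a double bond, C8-C10 drops to a single bond, and C10-N9 rises to a double bond. N2-C6 is drawn as a double bond in the azine.

The level is B3LYP-D3(BJ)/def2-SVP in the gas phase, for geometries and harmonic frequencies too; both reaction energies are taken between the reactant and the product, each at its lowest located minimum, the reactant side's energy being taken off the product side's; the class is one in which one molecule becomes another.

The correction of this step is +0.9 kcal/mol: its reaction energy is -21.5 kcal/mol in electronic energy and -20.6 kcal/mol with zero-point energy.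

Zero-point energy is what vibrations hold even at absolute zero, and the correction is its change from the reactant side to the product side; the number of molecules stays the same, so no free motion is traded for vibration: the correction comes from vibrations that have grown stiffer or softer.

Over all 17,607 computed steps in which one molecule becomes another, whatever their class, none larger than 26 non-hydrogen atoms, the middle one of the corrections is 0.0 kcal/mol; four in five stay between -0.9 kcal/mol and +1.9 kcal/mol; where no class is known, the rule by the count of molecules adds nothing to the electronic reaction energy; keep a margin of 1.9 kcal/mol.

In this class by itself 99 steps are counted: a median correction of +0.7 kcal/mol, with four in five from +0.3 kcal/mol to +1.0 kcal/mol; this step lies inside that range.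

For a further step of the class: add 0.7 kcal/mol to its electronic reaction energy to obtain the one with zero-point energy; margin 0.4 kcal/mol (how far that range reaches from its median: at least four in five of the counted steps stay within that margin); a margin here is on the correction alone, not on the reaction energy's own accuracy; 0.4 kcal/mol on a median correction of 0.7 kcal/mol: more than half: what the class adds for a further step is the direction of the correction more than a number.

This step by the count of molecules: -21.5 kcal/mol unchanged, against -20.6 kcal/mol from the calculation, a gap of 0.9 kcal/mol, inside the count's margin of 1.9 kcal/mol.

By the class's median, -21.5 kcal/mol plus 0.7 kcal/mol, the estimate for this step is -20.8 kcal/mol: a gap of 0.2 kcal/mol to the computed -20.6 kcal/mol, inside the class's margin of 0.4 kcal/mol; of the two the class's rule lands nearer. B3LYP-D3(BJ)/def2-SVP puts this step's electronic reaction energy too high: on the same geometries ωB97M-V/def2-TZVP gives -28.9 kcal/mol.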